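Look at this drawing with me: `O=c1o[cH:7][cH:4][cH:5][cH:8]1.c1coc([CH:1]=[CH2:2])n1>>O=C1O[C@H:7]2[CH:4]=[CH:5][C@@H:8]1[CH2:2][C@H:1]2c1ncco1`. The forecaster thought at once that the ring would supply the diene, with C7 and C8 as its two ends. The vinyl group would supply the dienophile, with C1 next to the heteroaryl ring and C2 as the bare methylene end.

As drawn, from left to right, this step is a Diels-Alder reaction of a 2-pyrone with an alkene. To name the players, partner A is `O=c1[cH:8][cH:5][cH:4][cH:7]o1`, which bears C4, C5, C7 and C8, and partner B is `[CH2:2]=[CH:1]c1ncco1`, which bears C1 and C2.

You can read the rest off the structures. C7 is bonded to the ring oxygen, and C8 is bonded to the carbonyl carbon. C1 carries the five-membered ring, and C2 is the methylene end. Two bonds form, C8-C2 and C7-C1, and C4-C5 rises to a double bond, while C2-C1, C8-C5 and C4-C7 drop to single bonds.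

So which new bond should be the shorter one at the transition state? The forecaster reasoned that the ring oxygen pushes density toward C7 and that the carbonyl pulls density from C8. From this the forecaster mistook C8 for the electrophilic end, which in this pyrone is C7. C2 should be the most nucleophilic site and the easiest to reach. The heteroaryl ring on C1 should block the approach there. The forecaster expected C8-C2 to be the shorter bond, and it expected the conjugation of the heteroaryl ring to delay closure at C7-C1.

How high should the climb be? The forecaster reasoned that the ring must give up some of its delocalization to react. It judged the vinyl group only weakly activated by its heteroaryl ring. The cost of bringing two molecules together should push the free-energy barrier up further.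

And what should the transition state look like? The forecaster pictured one bond advanced and the other still long, and it judged the transition state to be central.

Now turn to the calculation. The saddle point has a single imaginary frequency of 496i cm-1, and along the path the bonds change in one stage.

Take the new bond at the methylene end. The optimised structure has C8-C2 at 2.11 Å at the transition state. The forecast of 2.15 Å for C8-C2 came out 0.04 Å too long, which counts as a hit.

Now the new bond at the carbon bearing the heteroaryl ring. The same structure has C7-C1 at 2.26 Å. The forecast of 2.45 Å for C7-C1 came out 0.19 Å too long.

For scale, the path finishes with C8-C2 at 1.56 Å at the product end of the path and C7-C1 at 1.56 Å.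

Next comes the bonding itself, and here bond orders are Wiberg bond orders in the IAO basis and charges are IAO charges, at B3LYP-D3(BJ)/def2-SVP. How far has each bond come? The two new bonds show a bond order of 0.45 for C8-C2 at the transition state and a bond order of 0.34 for C7-C1. Around the ring of partner A you find a bond order of 1.49 for C5-C4, a bond order of 1.31 for C8-C5 and a bond order of 1.36 for C4-C7. The vinyl group of partner B has a bond order of 1.40 for C2-C1. C8-C2 stands at 47% of its change in bond order, and C7-C1 stands at 36% of its change in bond order. On average the two forming bonds stand at 41% of their change in bond order. The pair comes with a synchronicity of 0.87 at the transition state. The blind forecast that the transition state would be central holds: this is a central transition state.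

What does this structure cost? From here on, what follows is free energy (low modes after Grimme, 1 M) at B3LYP-D3(BJ)/def2-TZVP on geometries from B3LYP-D3(BJ)/def2-SVP in the gas phase, with each barrier counted from the separated molecules, wherever nothing else is named. Start with the partners taken apart: partner A needs 22.5 kcal/mol of electronic energy to distort partner A into its transition-state shape at B3LYP-D3(BJ)/def2-SVP in the gas phase. Partner B asks for 11.5 kcal/mol of electronic energy to distort partner B into its transition-state shape at B3LYP-D3(BJ)/def2-SVP in the gas phase. Between the two, the calculation finds an electronic interaction energy of -18.5 kcal/mol between the two distorted partners at the transition state at B3LYP-D3(BJ)/def2-SVP in the gas phase. What about the two ends of the step? They stand apart by a 0.7 kcal/mol reaction energy at B3LYP-D3(BJ)/def2-TZVP//B3LYP-D3(BJ)/def2-SVP in the gas phase, in free energy (low modes after Grimme, 1 M), between the separate, relaxed molecules of the two sides. Now the climb itself. The saddle point gives a 15.4 kcal/mol barrier at B3LYP-D3(BJ)/def2-SVP in the gas phase, in electronic energy, above the separated molecules. The figure to judge is a 33.3 kcal/mol barrier at B3LYP-D3(BJ)/def2-TZVP//B3LYP-D3(BJ)/def2-SVP in the gas phase, in free energy (low modes after Grimme, 1 M), above the separated molecules. The blind forecast of 27.0 kcal/mol for the barrier in free energy (low modes after Grimme, 1 M) above the separated molecules at B3LYP-D3(BJ)/def2-TZVP//B3LYP-D3(BJ)/def2-SVP in the gas phase came out 6.3 kcal/mol too low. This step's reaction energy is better taken from ωB97M-V/def2-TZVP, which on the same geometries gives -11.9 kcal/mol in free energy. In free energy the step is therefore downhill, not uphill.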